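`C/[N+:4]([O-:3])=[CH:5]/C1CC1.N#C/[CH:7]=[CH:2]\C#N`

A cyclopropyl group sits on C5 and a methyl group on N4 of `C/[N+:4]([O-:3])=[CH:5]/C1CC1`, where N4 carries the formal positive charge and O3, bonded to it, the formal negative one. C2 and C7 of `N#C/[CH:7]=[CH:2]\C#N` each bear one cyano group. The whole step is drawn as `C/[N+:4]([O-:3])=[CH:5]/C1CC1.N#C/[CH:7]=[CH:2]\C#N>>C[N:4]1[O:3][C@H:2](C#N)[C@H:7](C#N)[C@@H:5]1C1CC1`.

The step drawn here, read from left to right, is a 1,3-dipolar cycloaddition of a nitrone to an alkene.

Which bonds change? Two bonds form, C5-C7 and O3-C2. C5-N4 drops to a single bond, and C7-C2 drops to a single bond. The product holds a five-membered ring with one nitrogen and one oxygen in it.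

What should the structures alone lead one to anticipate? The forecaster reasoned that the two cyano groups would make the alkene a good partner for the nitrone. It reasoned that no charge would be created and that the frontier orbital gap would be small. It expected dispersion between the cyano groups and the nitrone to ease the climb further. For the overall energy change, the forecaster expected the exchange of two pi bonds for two sigma bonds to carry the reaction downhill. It thought that lost conjugation of the cyano groups would take some of that back.

How high is the climb? Here the level is ωB97M-V/def2-TZVP//B3LYP-D3(BJ)/def2-SVP in the gas phase, energies are told in electronic energy and a barrier is measured from the separated molecules, save where something else is named. This step's numbers are for its exo transition state, which lies above the endo one. The saddle point stands at a barrier of 6.9 kcal/mol above the separated molecules, in electronic energy at ωB97M-V/def2-TZVP//B3LYP-D3(BJ)/def2-SVP in the gas phase. The blind forecast of 11.5 kcal/mol for the barrier in electronic energy above the separated molecules at ωB97M-V/def2-TZVP//B3LYP-D3(BJ)/def2-SVP in the gas phase came out 4.6 kcal/mol too high.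

What becomes of that figure as the kind of energy changes? Zero-point energy comes next, and the calculation places a barrier of 8.3 kcal/mol above the separated molecules, in electronic energy with zero-point energy at ωB97M-V/def2-TZVP//B3LYP-D3(BJ)/def2-SVP in the gas phase on the step. Enthalpy gives a barrier of 7.6 kcal/mol above the separated molecules, in enthalpy at ωB97M-V/def2-TZVP//B3LYP-D3(BJ)/def2-SVP in the gas phase. With free energy, the same saddle point stands at a barrier of 21.8 kcal/mol above the separated molecules, in free energy (harmonic, 1 atm) at ωB97M-V/def2-TZVP//B3LYP-D3(BJ)/def2-SVP in the gas phase. For the geometry level, at B3LYP-D3(BJ)/def2-SVP in the gas phase, free energy (harmonic, 1 atm) in place of electronic energy raises the barrier, counted from the separated molecules, by 14.9 kcal/mol.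

The treatment of low modes after Grimme gives each vibration an entropy between that of a harmonic oscillator and that of a free rotor, closer to the rotor the softer the vibration, while zero-point energy and enthalpy stay harmonic. This treatment yields a barrier of 22.0 kcal/mol above the separated molecules, in free energy (low modes after Grimme, 1 atm) at ωB97M-V/def2-TZVP//B3LYP-D3(BJ)/def2-SVP in the gas phase.

The standard state is the remaining choice. The harmonic treatment then comes to a barrier of 19.9 kcal/mol above the separated molecules, in free energy (harmonic, 1 M) at ωB97M-V/def2-TZVP//B3LYP-D3(BJ)/def2-SVP in the gas phase. The treatment of low modes comes to a barrier of 20.1 kcal/mol above the separated molecules, in free energy (low modes after Grimme, 1 M) at ωB97M-V/def2-TZVP//B3LYP-D3(BJ)/def2-SVP in the gas phase.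

Where does the step lead? The path ends with a reaction energy that comes to -17.9 kcal/mol between the minima at the two ends of the path, in electronic energy at ωB97M-V/def2-TZVP//B3LYP-D3(BJ)/def2-SVP in the gas phase. The geometry level has a reaction energy that comes to -8.7 kcal/mol between the minima at the two ends of the path, in electronic energy at B3LYP-D3(BJ)/def2-SVP in the gas phase. The free partners and the product show a reaction energy that comes to -28.8 kcal/mol between the separate, relaxed molecules of the two sides, in electronic energy at ωB97M-V/def2-TZVP//B3LYP-D3(BJ)/def2-SVP in the gas phase. The blind forecast of -31.0 kcal/mol for the reaction energy in electronic energy between the separate, relaxed molecules of the two sides at ωB97M-V/def2-TZVP//B3LYP-D3(BJ)/def2-SVP in the gas phase came out 2.2 kcal/mol too low.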